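`CC(=O)[C:3]#[N+:8][O-:5].CCS(=O)(=O)[C:2]#[N:7]`

The acetyl group sits directly on C3, the carbon of the nitrile oxide, and the ethylsulfonyl group sits, through its sulfur atom, directly on C2, the carbon of the nitrile. The reaction as drawn is `CC(=O)[C:3]#[N+:8][O-:5].CCS(=O)(=O)[C:2]#[N:7]>>CCS(=O)(=O)[c:2]1[o:5][n:8][c:3](C(C)=O)[n:7]1`. The step drawn here, read from left to right, is a 1,3-dipolar cycloaddition of a nitrile oxide to a nitrile.

The nitrile oxide brings three reacting atoms: C3 is triply bonded to N8, N8 bears a formal positive charge, and O5, singly bonded to N8, bears a formal negative charge. C3 has one other neighbour, the carbonyl carbon of the acetyl group, which carries a methyl group and a doubly bonded oxygen. The nitrile brings two reacting atoms: C2 is triply bonded to N7, and N7 is a terminal atom with no substituent. The other neighbour of C2 is sulfur, which carries two doubly bonded oxygens and an ethyl group. No hydrogen stands on C3, N8, O5, C2 or N7.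

Two bonds form: C3-N7 joins the carbon of the nitrile oxide to the nitrogen of the nitrile, and O5-C2 joins the oxygen of the nitrile oxide to the carbon of the nitrile. C3-N8 and N7-C2 are triple bonds on the left and bonds of a ring on the right. At the saddle point the reacting atoms form a ring of five atoms, running C3, N8, O5, C2, N7. The product holds a new five-membered ring and no formal charges as drawn; in it C3 bears the acetyl group, C2 bears the ethylsulfonyl group, and N7, N8 and O5 bear no substituent.

Geometries from B3LYP-D3(BJ)/def2-SVP; on them electronic energies in the gas phase, barriers from the separated molecules. Between B3LYP-D3(BJ)/def2-SVP and ωB97M-V/def2-TZVP this step's barrier moves by +4.7 kcal/mol: from 4.5 kcal/mol to 9.2 kcal/mol. The 56 steps of its class computed alike show +3.8 kcal/mol in the median for that change, eight of ten between +3.1 kcal/mol and +4.5 kcal/mol: this step lies over the upper end of that span. For a next step of this class computed alike: add the class's median to the barrier at B3LYP-D3(BJ)/def2-SVP and allow for 0.7 kcal/mol: in eight of ten or more of these steps the sum lay that near the barrier at ωB97M-V/def2-TZVP. For this step the sum did not come within the allowance: 8.3 kcal/mol, 0.9 kcal/mol from its barrier at ωB97M-V/def2-TZVP; without the median added the miss is 4.7 kcal/mol; this step is itself among the 56 steps counted.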